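In `CC[C:1]#[N+:9][CH2-:7].CS[C:2]#[CH:8]>>CC[C:1]1=[N:9][CH2:7][CH:8]=[C:2]1SC`, an ethyl group sits on C1, and C1 is bonded to N9, which carries the formal positive charge. The formal negative charge stands on the methylene end C7, the other neighbour of N9. On the alkyne, a methylthio group sits on C2, while C8 is the terminal carbon and bears one hydrogen. As drawn, from left to right, this step is a 1,3-dipolar cycloaddition of a nitrile ylide to an alkyne.

Two new bonds must form, C1-C2 and C7-C8. The carbon that bears the ethyl group thus meets the carbon that bears the methylthio group, and the methylene end meets the terminal carbon. The product holds a five-membered ring of C1, N9, C7, C8 and C2, with the ethyl and methylthio groups on neighbouring ring atoms and no formal charge left. C2-C8, a triple bond in the alkyne, is drawn as a double bond in that ring, and so is C1-N9, a triple bond in the nitrile ylide.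

The saddle point of this step and the minima on both sides were optimised at B3LYP-D3(BJ)/def2-SVP, in the gas phase. Every other level is a single point on those geometries. How high is the saddle point at the geometry's own level? What do the other levels give on the same structures, and how far does each differ from the first? What follows is electronic energy at B3LYP-D3(BJ)/def2-SVP in the gas phase, with each barrier counted from the separated molecules, wherever nothing else is named. For the saddle point, the calculation finds a barrier of 1.2 kcal/mol above the separated molecules, in electronic energy at B3LYP-D3(BJ)/def2-SVP in the gas phase. On the reactant side the two molecules also meet in a bound pair, and this minimum offers a second starting point: the step carries a barrier of 5.4 kcal/mol above the complex of the two partners, in electronic energy at B3LYP-D3(BJ)/def2-SVP in the gas phase. Counted from the complex of the two partners the barrier in electronic energy at B3LYP-D3(BJ)/def2-SVP in the gas phase is 4.2 kcal/mol higher than counted from the separated molecules. Keep basis-set superposition in mind: with a double-zeta basis, partners that sit close use each other's basis functions, so the complex and the saddle point both come out a few kcal/mol too low relative to the separated molecules.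

Two single-point levels remain, one functional with two basis sets, taken in the order of their names. What barrier belongs to each of them? The first of these levels assigns the step a barrier of 2.2 kcal/mol above the separated molecules, in electronic energy at M06-2X/6-31G(d)//B3LYP-D3(BJ)/def2-SVP in the gas phase. The second assigns it a barrier of 4.2 kcal/mol above the separated molecules, in electronic energy at M06-2X/def2-TZVP//B3LYP-D3(BJ)/def2-SVP in the gas phase.

Now the energy between the two ends of the step, from the separated reactants to the ring. The geometry's own level yields a -96.5 kcal/mol reaction energy between the separate, relaxed molecules of the two sides, in electronic energy at B3LYP-D3(BJ)/def2-SVP in the gas phase. The first single point yields a -103.3 kcal/mol reaction energy between the separate, relaxed molecules of the two sides, in electronic energy at M06-2X/6-31G(d)//B3LYP-D3(BJ)/def2-SVP in the gas phase. The second single point yields a -94.8 kcal/mol reaction energy between the separate, relaxed molecules of the two sides, in electronic energy at M06-2X/def2-TZVP//B3LYP-D3(BJ)/def2-SVP in the gas phase.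

How far, then, does each single-point barrier stand from the barrier at the geometry's own level? Going from B3LYP-D3(BJ)/def2-SVP to M06-2X/6-31G(d)//B3LYP-D3(BJ)/def2-SVP, in electronic energy in the gas phase, moves the barrier, counted from the separated molecules, by 1.0 kcal/mol: the two values count as about the same. For the second basis set, going from B3LYP-D3(BJ)/def2-SVP to M06-2X/def2-TZVP//B3LYP-D3(BJ)/def2-SVP, in electronic energy in the gas phase, raises the barrier, counted from the separated molecules, by 3.0 kcal/mol.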